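Start with what the forecaster had in front of it: the structures, the bonds that change and the question asked. What it could not see was any number from the calculation. Here is the step, so that you can look at the same thing: `O[C@H]1C[C@H](C)c2c(C)[c:5]([C:7](=[CH2:3])CO)ccc2C1=O.C1C[CH:6]CCC1>>[C@@H]1(C[C@@H](C(=O)c2c1c(C)[c:5]([C:7](CO)[CH2:3][CH:6]1CCCCC1)cc2)O)C`. The change drawn is an attack of a carbon radical on the methylene end of a vinyl arene.

What can you read off the drawing? C3 is the methylene end of the alkene, and C7 is its inner carbon. C7 carries a hydroxymethyl group and is joined to C5 of the aromatic ring. The ring carbon next to C5 bears a methyl group. C6 is the radical carbon of the cyclohexyl radical. One bond forms, C3-C6, and C3-C7 becomes a single bond. In the product the radical centre is drawn at C7.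

So what would you expect from the structures alone? The forecaster reasoned that trading a carbon-carbon pi bond for a stronger sigma bond should make the step strongly exothermic. It expected a tertiary benzylic radical at C7 to add to that gain. It reasoned that the transition state should therefore be early, with a long forming bond. The forecaster judged the cyclohexyl radical to be nucleophilic and expected some polar help from the ketone on the ring. The methyl group beside the alkene should twist the alkene out of the ring plane. That twist should limit how far the developing radical at C7 could spread into the ring, and the forecaster expected a barrier a little higher than for a planar styrene. The forecaster assumed that attraction between the two partners should offset some of the cost of bringing in a secondary radical. It concluded with one guess for the barrier and one for C3-C6 in the transition state.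

Now, how high is the climb? Energies are gas-phase electronic energy, measured from the separate molecules. A neural network potential named OrbMol v2 supplied both geometries and energies.

The step has a barrier of 7.2 kcal/mol. The blind forecast of 5.0 kcal/mol for the barrier lies 2.2 kcal/mol under the calculated value. The barrier is that of one starting conformer.

And the balance between the two sides? Next comes a reaction energy of -26.0 kcal/mol between the separated, relaxed molecules of both sides.

What of the alkene bond? The optimised structures have C3-C7 of length 1.33 Å at the path's start, C3-C7 measuring 1.36 Å at the saddle point and C3-C7 measuring 1.50 Å at the end of the path.

And the link to the ring? Here you find a C7-C5 separation of 1.49 Å in the path's first minimum, C7-C5 measuring 1.48 Å at the transition state and C7-C5 measuring 1.42 Å in the path's last minimum.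

Now C3-C6, the new bond. The computation finds C3-C6 at 1.56 Å at the product end and C3-C6 measuring 2.28 Å at the saddle point. The guess of 2.31 Å for C3-C6 is 0.03 Å longer than the calculated value. The potential approximates ωB97M-V in def2-TZVPD. The energy of the separated reactants was raised by four tenths of a kcal/mol, a correction fitted to DFT on related steps.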